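Notes to self, so I can rebuild this one from the drawing alone. Groups at the reacting atoms, read off `COC[C:4]#[N+:1][N-:2][CH:3]=[CH2:7]>>COC[C:4]1=[N:1][N:2]=[CH:3][CH2:7]1`: C4 carries a methoxymethyl group, and that is its one substituent apart from the link to N1. C7 is a bare methylene end with two hydrogens. C3 has one hydrogen and sits between N2 and C7. N1 and N2 carry no substituent at all: each is bonded to its two neighbours in the chain and to nothing else. The ether oxygen of the side group stands one carbon away from C4, with its methyl group on the far side, and neither of its bonds is among those that change.

The reactant is an open chain of five heavy atoms in a row, C4, N1, N2, C3, C7, with the side group on one end. Formal charges as drawn: plus on N1, minus on N2, neutral overall. C4-N1 is drawn as a triple bond, N2-C3 as a single bond, C3-C7 as a double bond. The product has no formal charges.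

As drawn, from left to right, this step is a 1,5-electrocyclisation of an N-vinyl nitrile imine.

Now the bookkeeping. The two ends of the chain are the atoms that meet: C4-C7 forms, and it is the one new bond of the step. That joins the chain to itself, so a ring closes. The product is a five-membered ring with one side group on it. Nothing in the drawing breaks outright: every bond of the reactant is still present in the product, some at a reduced order. Counting multiple bonds as drawn, the reactant has a triple and a double, the product two doubles.

Bond by bond: N2-C3 rises to a double bond. C3-C7 drops to a single bond. C4-N1, a triple bond in the reactant, is a double bond in the product. N2-N1 is drawn single on both sides.

At the atoms: C7 goes from a terminal methylene to a ring methylene between C3 and C4, with its two hydrogens in place. C3 keeps its hydrogen and is now doubly bonded to N2. C4 is a ring carbon doubly bonded to N1, and the methoxymethyl group is carried along on it as it stands.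

How far a bond has come means the share that it has made of its change in Wiberg bond order between the path's two ends; energies are electronic, at B3LYP-D3(BJ)/def2-SVP, in the gas phase, counted from the minimum at the reactant end of the path. This step's barrier is 16.7 kcal/mol and its reaction energy -37.5 kcal/mol. The saddle point in numbers: C4-C7 2.37 Å (bond order 0.32). The forming bond has come 25% of its way at the saddle point; the 104 steps of its class computed alike show a median of 26%, eight of ten between 25% and 28%: this step lies at the lower edge of that span, within a point of its end. Of these steps the half with a reaction energy of -39.9 kcal/mol or under has its saddle points at a median of 26%, the other half at 27%: within a point of each other: in this class the two halves do not part; this step is of the less downhill half. The 154 classes computed alike, cut in three by their median reaction energies: in the most downhill third (-108.0 kcal/mol to -35.0 kcal/mol) the classes' saddle points lie at a median of 26%, in the middle third at 39%, in the third at the uphill end (-10.0 kcal/mol to +38.3 kcal/mol) at 51%; this step's class, at -39.9 kcal/mol, is of the first third; for related steps textbooks know this direction, the more downhill the earlier the saddle point, as the Hammond postulate. A next step of this step's class has 2 points to allow for around the class's median: eight of ten or more of its steps keep within that. With the geometries unchanged, a better level, ωB97M-V/def2-TZVP, gives this step a reaction energy of -49.3 kcal/mol. At ωB97M-V/def2-TZVP the median reaction energy for this step's class would be about -51 kcal/mol in place of -39.9 kcal/mol.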